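The forecaster's first thought on seeing `C=C[N:8](O)[O:3][CH:1]=C` beside `C=C[N+:8](O)([O-:3])[CH:1]=C` was that a vinyl group would hop from oxygen to the neighbouring nitrogen in a single move. As drawn, C1 leaves O3 and ends up on N8, and O3 stays on N8 with a formal negative charge while N8 takes the formal positive one. The nitrogen keeps its hydroxyl group and its own vinyl group throughout. The reacting atoms C1, O3 and N8 make a ring of three at the transition state.

The forecaster reasoned that the lone pair on N8 would act as the attacking partner toward C1. It thought that a vinyl carbon should migrate readily in a shift of this sort. The forecaster argued that the hydroxyl group on nitrogen would pull density out of that lone pair and should make the attack harder. It reasoned that the vinyl group on nitrogen would share the lone pair in the reactant, and that giving this up should add to the cost. On the other side, the forecaster judged that the enol ether bond to be cut would not be especially strong. Weighing these, the forecaster expected a barrier that would be hard to cross without being extreme. For the geometry, the forecaster pictured a bridged arrangement in which C1 would sit roughly midway between the two heteroatoms, and it guessed that both changing bonds would be stretched to a similar degree. The forecaster assumed that the energies of reactant and product would not differ greatly, and it concluded that the transition state should be central.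

Now to the geometry of the optimised saddle point, starting with the new bond. The calculation finds N8-C1 measuring 1.52 Å at the transition state, and in the finished amine oxide the same contact appears as N8-C1 measuring 1.49 Å at the product end of the path. On this distance, the blind forecast of 2.05 Å for N8-C1 at the transition state came out 0.53 Å too long.

The bond that C1 gives up comes next. The starting hydroxylamine has C1-O3 measuring 1.37 Å at the reactant end of the path, and the saddle point shows C1-O3 measuring 1.70 Å at the transition state. The forecast of 1.95 Å for C1-O3 came out 0.25 Å too long.

Lengths are one way to see how the two bonds share the work, and bond orders are another. A word on definitions: bond orders are Wiberg bond orders in the IAO basis and charges are IAO charges, at B3LYP-D3(BJ)/def2-SVP. By that count, N8-C1 has covered 82% of the way to its product bond order at the transition state, while C1-O3 has covered 55% of the way to its product bond order. The computed structure also carries N8-O3 with a bond order of 0.99. The vibration that carries the molecule over the top is a single imaginary frequency of 609i cm-1, and within it C1-O3 makes up 86% of the stretching of the two forming and breaking bonds in the imaginary mode. Averaged over both bonds, the two forming and breaking bonds have made 68% of their change in bond order on average at the transition state. Where the saddle point sits on the path can then be said: the blind forecast that the transition state would be central does not hold: the saddle point is late.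

The charges tell how the oxide character develops. O3 goes from a charge of -0.25 e on O3 at the reactant end of the path to a charge of -0.44 e on O3 at the transition state. N8 starts with a charge of 0.08 e on N8 at the reactant end of the path and reaches a charge of 0.35 e on N8 at the transition state.

What remains is the cost in energy. For what comes next, barriers are counted from the minimum at the reactant end of the path; unless something else is named they are given in electronic energy, in the gas phase, at ωB97M-V/def2-TZVP//B3LYP-D3(BJ)/def2-SVP. From reactant to amine oxide the computed path has a 14.4 kcal/mol reaction energy in electronic energy between the minima at the two ends of the path at ωB97M-V/def2-TZVP//B3LYP-D3(BJ)/def2-SVP in the gas phase. At this level, the product lies further above the reactant than the forecaster assumed. The climb to the three-membered saddle point comes out as a barrier of 49.4 kcal/mol in electronic energy above the minimum at the reactant end of the path at ωB97M-V/def2-TZVP//B3LYP-D3(BJ)/def2-SVP in the gas phase. Regarding that height, the blind forecast of 35.0 kcal/mol for the barrier in electronic energy above the minimum at the reactant end of the path at ωB97M-V/def2-TZVP//B3LYP-D3(BJ)/def2-SVP in the gas phase came out 14.4 kcal/mol too low.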